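Look at the reactant as drawn, `[H]/N=[C:3](/N)[NH:5][CH:2](O)O`. N5 carries one hydrogen and stands between two carbons. C3, on one side, is the centre of a guanidine unit: besides N5 it bears an imino group and an amino group. C2, on the other side, bears two hydroxyl groups and one hydrogen, H2. The molecule is an open chain with no charge drawn on any atom. The labelled reaction is `[H]/N=[C:3](/N)[NH:5][CH:2](O)O>>O[C:2](O)=[NH:5].[H]/N=[CH:3]/N`. Steps of two public data sets, computed anew, with the same pattern of forming, breaking and order-changing bonds between the same elements make up its class.

One molecule goes in and two come out. C2 and C3 have no bond to each other, and H2 has to get from one carbon to the other across N5. C2-H2 breaks and the new bond C3-H2 forms, which puts this hydrogen on the carbon of the guanidine unit. In the same step N5-C3 breaks, and that cut is what separates the two products. At the saddle point the reacting atoms C2, N5, C3 and H2 form a ring of four atoms. The two hydroxyl groups stay on C2, and the imino and amino groups stay on C3. C2-N5 rises to a double bond, which gives `[NH:5]=[C:2](O)O`, where C2 now bears its two hydroxyl groups and that double bond to N5. The other product is formamidine, `[H]/N=[CH:3]/N`, where C3 bears the former H2 in the place that N5 held.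

Electronic energies in the gas phase, barriers from the minimum at the reactant end of the path; both levels on geometries from B3LYP-D3(BJ)/def2-SVP. 95.4 kcal/mol at B3LYP/def2-SVP, 94.2 kcal/mol at B3LYP-D3(BJ)/def2-SVP: this step's barrier moves by -1.2 kcal/mol between the two. The class's own record, 86 steps computed alike: a median move of -0.3 kcal/mol, eight of ten from -0.7 kcal/mol to +0.2 kcal/mol: this step lies under the lower end of that span. A small median move, -0.3 kcal/mol: what counts on a next step of this class computed alike is the allowance, 0.5 kcal/mol around the barrier at B3LYP/def2-SVP with the median added: it held in eight of ten or more of these steps. On this step itself 95.4 kcal/mol with the median added gives 95.1 kcal/mol, 0.9 kcal/mol from the 94.2 kcal/mol at B3LYP-D3(BJ)/def2-SVP: outside that allowance; with nothing added the two barriers lie 1.2 kcal/mol apart; this step is one of the 86 steps counted.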